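What a forecaster had to work from was the drawn reaction, the bonds that change, the level and the medium; it saw no number of the calculation. The reaction is `C[C:4](=[O:1])[CH:6]=[C:10]=[O:3].[CH2:7]=[O:9]>>C[C:4]1=[CH:6][C:10](=[O:3])[O:9][CH2:7][O:1]1`. As drawn, from left to right, this step is a [4+2] cycloaddition of an alpha-oxoketene with a carbonyl compound to a 1,3-dioxin-4-one. Partner A is `C[C:4](=[O:1])[CH:6]=[C:10]=[O:3]`, which bears O1, O3, C4, C6 and C10, and partner B is `[CH2:7]=[O:9]`, which bears C7 and O9. Partner A holds a carbonyl group at C4, which also bears a methyl group, and C6 links C4 to the ketene carbon C10, which bears O3. Partner B is a carbonyl compound made of C7, O9 and two hydrogens. Two bonds form, O1-C7 and C10-O9. The product, `C[C:4]1=[CH:6][C:10](=[O:3])[O:9][CH2:7][O:1]1`, holds a six-membered ring. In the drawn structures, C4-C6 rises to a double bond. O1-C4 drops to a single bond, as do C6-C10 and C7-O9.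

The forecaster reasoned that C10 was strongly electrophilic. It reasoned that the lone pair of O9 could attack that carbon in the molecular plane and that this route would avoid the usual penalty of cyclic overlap. The forecaster expected the main cost of the barrier to be the loss of translational and rotational freedom on top of a small electronic barrier. The forecaster judged that the electrophilicity of C10 would carry C10-O9 a good way forward at the transition state. The forecaster argued that the conjugated acetyl oxygen was a weaker donor and that C7 was a less activated carbonyl carbon. O1-C7 should therefore stay long at the transition state. The forecaster concluded that an exergonic step with a low intrinsic barrier and one bond still long should have an early transition state.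

The saddle point in the calculation has a single imaginary frequency of 147i cm-1. The optimised structure has O1-C7 measuring 2.20 Å at the transition state. The forecast of 2.30 Å for O1-C7 is 0.10 Å longer than the calculated value and counts as a hit. The other side of the closing ring comes with C10-O9 measuring 2.19 Å. The forecast of 1.82 Å for C10-O9 is 0.37 Å shorter than the calculated value. The path ends with O1-C7 measuring 1.42 Å at the product end of the path and C10-O9 measuring 1.39 Å. Turning to the motion across the saddle point, O1-C7 makes up 29% of the stretching of the two forming bonds in the imaginary mode, while C10-O9 makes up 71% of the stretching of the two forming bonds in the imaginary mode.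

On the electronic side, the charges are IAO charges and the bond orders are of Wiberg's kind, in the IAO basis. The two forming bonds carry a bond order of 0.17 for O1-C7 at the transition state and a bond order of 0.15 for C10-O9. On average the two forming bonds stand at 15% of their change in bond order. Among the bonds of the chain, the saddle point has a bond order of 1.16 for C4-C6, a bond order of 1.68 for O1-C4 and a bond order of 1.50 for C6-C10. Beside these stand a bond order of 1.78 for C7-O9 and a bond order of 2.08 for C10-O3. At the transition state, O1-C7 and C10-O9 are about equally far along. The blind forecast that the transition state would be early holds: this is an early transition state. The two molecules carry a net charge of 0.00 e on partner A at the transition state and a net charge of 0.00 e on partner B at the transition state.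

Energies come next. Unless something else is named, an energy here is a free energy (low modes after Grimme, 1 M) at B3LYP-D3(BJ)/def2-SVP in the gas phase, and a barrier is counted from the separated molecules. Reaching the saddle point has a price for each molecule: the electronic distortion energy of partner B at B3LYP-D3(BJ)/def2-SVP in the gas phase, 1.1 kcal/mol, is smaller than that of partner A, 9.5 kcal/mol. Against that cost stands an electronic interaction energy of -13.1 kcal/mol between the two distorted partners at the transition state at B3LYP-D3(BJ)/def2-SVP in the gas phase. Over the whole step, the calculation arrives at a -19.5 kcal/mol reaction energy in free energy (low modes after Grimme, 1 M) between the separate, relaxed molecules of the two sides at B3LYP-D3(BJ)/def2-SVP in the gas phase. For the climb to the saddle point, one treatment offers a 12.3 kcal/mol barrier in free energy (low modes after Grimme, 1 M) above the separated molecules at PBE0-D3(BJ)/def2-TZVP//B3LYP-D3(BJ)/def2-SVP in the gas phase. A second offers a 12.5 kcal/mol barrier in free energy (low modes after Grimme, 1 M) above the separated molecules at ωB97X-D/def2-SVP//B3LYP-D3(BJ)/def2-SVP in the gas phase. A third offers a 9.4 kcal/mol barrier in free energy (low modes after Grimme, 1 M) above the separated molecules at B3LYP-D3(BJ)/6-31G(d)//B3LYP-D3(BJ)/def2-SVP in the gas phase. The reference treatment gives a 9.2 kcal/mol barrier in free energy (low modes after Grimme, 1 M) above the separated molecules at B3LYP-D3(BJ)/def2-SVP in the gas phase. The blind forecast of 17.0 kcal/mol for the barrier in free energy (low modes after Grimme, 1 M) above the separated molecules at B3LYP-D3(BJ)/def2-SVP in the gas phase lies 7.8 kcal/mol over the calculated value.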